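`C[O:3][C@@:4]1(COC(F)(F)F)[N:1]=[N:2]1`

Two bonds have to break: C4-N1 and C4-N2. I write the step down as drawn: `C[O:3][C@@:4]1(COC(F)(F)F)[N:1]=[N:2]1>>C[O:3][C:4]COC(F)(F)F.[N:1]#[N:2]`. As drawn, from left to right, this step is a loss of dinitrogen from a diazirine to a carbene.

I read the left side. The reactant has a three-membered ring. Its atoms are C4, N1 and N2. N1 and N2 are joined by a double bond, and each of them is joined to C4 by a single bond. C4 carries two further groups. One is the methoxy group, attached through O3. The other is a chain: a methylene carbon, an oxygen, then the trifluoromethyl group. I count four bonds at C4.

Now the right side. Two species stand there. One holds N1 and N2 alone, and N1-N2 is drawn as a triple bond. The other is the carbene. I count two bonds at C4 there: one to O3, one to the methylene carbon. So C4 goes from four bonds to two. The methoxy group stands on both sides, still on C4. The chain has the same atoms in the same sequence on both sides. Both bonds that break start at C4, and both run to the nitrogen pair. That settles the drawing. The rest has to come from the calculation.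

I fix my terms: barriers are counted from the minimum at the reactant end of the path; unless something else is named they are given in electronic energy, in the gas phase, at B3LYP-D3(BJ)/def2-SVP. Likewise, charges are IAO charges and bond orders are Wiberg bond orders in the IAO basis.

I walk the path from the reactant end. My eyes stay on C4-N1 and C4-N2, the two ring bonds at C4. 3% into the stretch of the path in which the bonds change, the electronic energy at B3LYP-D3(BJ)/def2-SVP in the gas phase stands at 9.9 kcal/mol above the minimum at the reactant end of the path; C4-N1 is 1.50 Å long (bond order 0.92), C4-N2 is 1.63 Å long (0.82).

Next I want the top of the climb. Where does the transition state lie? The transition state comes at 32% of the stretch of the path in which the bonds change.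

How high is that top? The climb comes out as a barrier of 24.0 kcal/mol in electronic energy above the minimum at the reactant end of the path at B3LYP-D3(BJ)/def2-SVP in the gas phase. Right beside it stands a barrier of 25.7 kcal/mol in electronic energy above the minimum at the reactant end of the path at ωB97M-V/def2-TZVP//B3LYP-D3(BJ)/def2-SVP in the gas phase.

How far have the bond changes come at the transition state? Judged by how far the bond changes have come at the transition state, 39% on average (under 40% early, over 60% late), the transition state is early; the per cent of the stretch says where it lies on the way, which is another measure.

I note the shape of the path as well: along the path the bonds change in one stage.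

Now I take the far side of the top. C4-N1 and C4-N2 are the bonds I read once more. 98% into the stretch of the path in which the bonds change, the electronic energy at B3LYP-D3(BJ)/def2-SVP in the gas phase stands at 5.0 kcal/mol above the minimum at the reactant end of the path; C4-N1 is 2.51 Å long (bond order 0.06), C4-N2 is 2.74 Å long (0.04).

The point at 98% of that stretch is not the path's end: its energy stands 5.2 kcal/mol above the minimum at the product end of the path. The step as a whole carries a -0.2 kcal/mol reaction energy in electronic energy between the minima at the two ends of the path at B3LYP-D3(BJ)/def2-SVP in the gas phase.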